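The bonds that form and break are read from the step itself: `[Cu:2]<-1(<-[C:3](CC2CCN(C3CCN(CC3)S(=O)(=O)c3ccc(cc3)Br)CC2)#[CH:4]1)(<-[P:5](C)(C)C)[B:1]1OCCO1>>[Cu:2](/[C:3](CC1CCN(C2CCN(CC2)S(=O)(=O)c2ccc(cc2)Br)CC1)=[CH:4]\[B:1]1OCCO1)<-[P:5](C)(C)C`. As drawn, C4-B1 forms while Cu2-B1 and Cu2-C4 break. What happens here is the shift of a boryl group from copper to the end carbon of a bound alkyne.

The alkyne C3-C4 sits side-on on Cu2. At the start Cu2 holds trimethylphosphine and a boryl group. At the alkyne, C4 carries a hydrogen atom, and C3 carries a bipiperidine tail ending in a bromophenyl sulfonamide. B1 lies in a ring of oxygen and carbon atoms, and this ring travels with it. In the product, Cu2 keeps C3 and the phosphine, and B1 sits on C4 of an alkene. The moving atoms are Cu2, B1, C3 and C4, and the tail stands apart from them in the drawing.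

The drawing leaves several questions open. Which spin state does the complex take? Which carbon of the alkyne receives boron, and do the sulfonamide and the aryl bromide enter the account? The complex was taken as a singlet throughout. The direction of addition was set by the drawing and not found by the calculation, and the direction with Cu2 on C4 is not told here. No other reactive group of the molecule was examined.

The coordinates and energies come from a neural network potential named OrbMol v2; OrbMol v2 imitates ωB97M-V/def2-TZVPD, and a small network taught at this level on similar steps corrected both geometries and energies.

Does the boryl group leave copper early, and how does the alkyne respond on the way to the saddle point? Start with the bonds to the metal. In the first minimum Cu2-B1 is 2.04 Å, at the transition state 2.03 Å. In the first minimum Cu2-C4 is 1.97 Å, at the saddle point 1.92 Å, in the second minimum 2.81 Å. The other carbon of the alkyne and the phosphine complete the picture at copper. At the saddle point Cu2-C3 measures 1.96 Å; it is 2.03 Å in the first minimum and 1.94 Å in the second minimum. Cu2-P5 stands at 2.18 Å at the saddle, against 2.24 Å in the first minimum and 2.20 Å in the second minimum. The alkyne itself turns into the alkene along the path. C3-C4 moves from 1.24 Å in the first minimum to 1.29 Å at the saddle and to 1.35 Å in the second minimum. For the new bond, the end of the step gives the figure. In the second minimum C4-B1 measures 1.53 Å. The saddle-point length of C4-B1 is left out, as the method fixes it less well.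

What does the step cost, and where does it end?

The measure is gas-phase electronic energy, from the starting form.

The step requires a climb of 11.1 kcal/mol to the saddle point.

A single starting conformer underlies the barrier.

The second minimum sits 35.8 kcal/mol below the first.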